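Start with the groups that sit on the reacting atoms, and keep this drawing in front of you: `c1ccc([Se:2]c2ccccn2)nc1.FC(F)(F)[C:5](=[O:3])[O:6][OH:1]>>c1ccc([Se:2](c2ccccn2)=[O:1])nc1.FC(F)(F)[C:5]([OH:3])=[O:6]`. As drawn, from left to right, this step is an oxidation of a selenide to the selenoxide by a peracid. On the left, what do you find on Se2? Two pyridine rings, each joined to Se2 through the ring carbon next to the ring nitrogen; those two carbons are the only neighbours of Se2. And the partner? In the peracid, C5 carries a trifluoromethyl group, a double bond to O3 and a single bond to O6. O6 is joined to O1, and O1 carries H1.

Now you turn to the right side. Where do you find O1? It stands on Se2 alone, drawn with a double bond, in the selenoxide, whose selenium has three neighbours: the two ring carbons and O1. The second product is trifluoroacetic acid, in which C5 carries the trifluoromethyl group, a hydroxyl group made up of O3 and the former H1, and a double bond to O6.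

Which bonds are gone? O1-O6 breaks, and O1-H1 breaks. Which are new? Se2-O1 forms, and H1-O3 forms: H1 passes from O1 to O3. What happens at the acid carbon? There the two oxygens trade roles: C5-O3 drops to a single bond, and O6-C5 rises to a double bond.

Reaction energies are differences between the separate, relaxed molecules of the two sides; electronic energies in the gas phase are used throughout; one set of geometries, optimised at B3LYP-D3(BJ)/def2-SVP, serves both levels. From B3LYP-D3(BJ)/def2-SVP to ωB97M-V/def2-TZVP this step's reaction energy goes from -27.8 kcal/mol to -34.0 kcal/mol: a shift of -6.2 kcal/mol. Within the class, over 47 counted steps, the shift has its median at -5.1 kcal/mol; -6.0 kcal/mol to -3.7 kcal/mol holds eight of ten; this step is among those counted and lies under that span. On a further step of the class, the estimate of the reaction energy at ωB97M-V/def2-TZVP is the value at B3LYP-D3(BJ)/def2-SVP less 5.1 kcal/mol; 1.4 kcal/mol is the margin (how far that span reaches from its median); that margin is on the change of level alone. Worked on this step, -27.8 kcal/mol less 5.1 kcal/mol makes -32.9 kcal/mol; at ωB97M-V/def2-TZVP the calculation gives -34.0 kcal/mol; the two values lie 1.1 kcal/mol apart, inside the margin; taken over unchanged, the value at B3LYP-D3(BJ)/def2-SVP would lie 6.2 kcal/mol from the one at ωB97M-V/def2-TZVP; a step beyond the span's end nearer the median can still lie inside the margin, which is the span's longer side.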